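`C[C:8](C)([CH2:4]C(F)F)[N+:5](C)(C)[O-:1]`

Two methyl groups sit on C8 and two methyl groups sit on N5 in the step as drawn: `C[C:8](C)([CH2:4]C(F)F)[N+:5](C)(C)[O-:1]>>C[C:8](C)=[CH:4]C(F)F.C[N:5](C)[OH:1]`. The step drawn here, read from left to right, is a Cope elimination.

What is the molecule on the left? It is an amine oxide, `C[C:8](C)([CH2:4]C(F)F)[N+:5](C)(C)[O-:1]`. N5 bears a formal positive charge and is bonded to its two methyl groups, to C8 and to O1, which bears a formal negative charge. C8 links N5 to C4. C4 is a methylene carbon that holds H4 and a second hydrogen. Its remaining partner is the carbon of a difluoromethyl group, which carries both fluorine atoms.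

What stands on the right? There are two separate molecules, and neither carries a formal charge. One is the alkene `C[C:8](C)=[CH:4]C(F)F`, with its double bond between C4 and C8 and a single hydrogen left on C4. The other is dimethylhydroxylamine, `C[N:5](C)[OH:1]`, in which the former H4 sits on O1.

Which bonds are new, and which are gone? H4 passes from C4 to O1: H4-O1 forms and H4-C4 breaks. C8-N5 breaks in the same step, and this parts the nitrogen from the carbon skeleton. C4-C8 rises to a double bond.

The two levels differ in how the energy is computed, not in the structures: the geometries are those of B3LYP-D3(BJ)/def2-SVP; by reaction energy is meant the difference between the separate, relaxed molecules of the two sides; the energies are electronic, in the gas phase. The reaction energy of this step is 5.8 kcal/mol at B3LYP-D3(BJ)/def2-SVP, 1.4 kcal/mol at B3LYP-D3(BJ)/def2-TZVP; that is a shift of -4.4 kcal/mol. For this class (81 counted steps), the same change of level shifts the reaction energy by -3.1 kcal/mol in the median, by -4.4 kcal/mol to -2.0 kcal/mol in eight of ten; among those counted, this step lies at the lower end of that span. With a further step of this class in hand, take 3.1 kcal/mol off its reaction energy at B3LYP-D3(BJ)/def2-SVP to estimate the one at B3LYP-D3(BJ)/def2-TZVP, with a margin of 1.3 kcal/mol (how far that span reaches from its median); what the margin covers is the shift's spread among the counted steps, not the error of either level. On this step: 5.8 kcal/mol less 3.1 kcal/mol gives 2.7 kcal/mol, against 1.4 kcal/mol at B3LYP-D3(BJ)/def2-TZVP; the difference, 1.3 kcal/mol, is inside the margin; without the median shift the two values lie 4.4 kcal/mol apart.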